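`CO[C-:2]([CH:6]=[CH2:5])[N+:7]#[C:4]C>>CO[C:2]1=[CH:6][CH2:5][C:4](C)=[N:7]1`

`COc1cccc([C-:2]([CH:6]=[CH2:5])[N+:7]#[C:4]C)c1>>COc1cccc([C:2]2=[CH:6][CH2:5][C:4](C)=[N:7]2)c1`

As drawn, from left to right, either reaction is a 1,5-electrocyclisation of a C-vinyl nitrile ylide.

The reacting chain is the same in the methoxy member and the 3-methoxyphenyl member. C2 carries the formal negative charge and is bonded to N7, which carries the formal positive charge. N7 is triply bonded to C4, and C4 bears a methyl group. C2 also bears a vinyl group, made up of C6 and the terminal methylene carbon C5. In each reaction one bond forms, C4-C5, and no bond breaks. As drawn, C2-C6 rises to a double bond, C6-C5 drops to a single bond and C4-N7 drops to a double bond. The new bond closes the chain C2, C6, C5, C4, N7 into a ring. Each product is a neutral five-membered ring holding one nitrogen atom. The one group that is changed is the substituent on C2. In the methoxy member it is a methoxy group, bound to C2 through oxygen. In the 3-methoxyphenyl member it is a benzene ring bound to C2 through one ring carbon, with a methoxy group at the meta position of that ring. C2 neither gains nor loses a bond, and it is bonded to both N7 and C6, the atoms next to the two ends of the new bond. Each product keeps its group on C2, now a ring atom.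

The numbers compared are electronic energies at B3LYP-D3(BJ)/def2-SVP; one set of geometries, from the gas phase, serves both media; a gap is called only where it is larger than 1.0 kcal/mol; the zero of both barriers is the reactant at its lowest located minimum. In the gas phase the calculation gives 10.1 kcal/mol for the methoxy member and 11.7 kcal/mol for the 3-methoxyphenyl member; the methoxy member's is the lower by 1.6 kcal/mol. For the methoxy member the barrier in a conductor-like polarizable continuum model of toluene is 10.0 kcal/mol, for the 3-methoxyphenyl member it is 11.5 kcal/mol; between the two lies a gap of 1.5 kcal/mol, the methoxy member being the lower. With the change of medium the methoxy member's barrier moves by -0.1 kcal/mol and the 3-methoxyphenyl member's by -0.2 kcal/mol: the gap (the 3-methoxyphenyl member's barrier less the methoxy member's) goes from +1.6 kcal/mol to +1.5 kcal/mol and so moves by 0.1 kcal/mol. For the 112 pairs counted in this class, which 98 reactions make up, barriers move by 0.1 kcal/mol in the median, gaps by 0.1 kcal/mol, each taken without its sign; in eight of ten pairs the gap moves by 0.3 kcal/mol at most; the order that is called in the gas phase, in 57 pairs, stands in the conductor-like model of toluene in 53, is turned round in none and is too close to call in 4; this pair is one of those counted. As for a further pair of this class, take the gap in the gas phase as the estimate of the gap in the conductor-like model of toluene, usually to within 0.3 kcal/mol; a barrier by itself moves by 0.1 kcal/mol in the median, no further than a gap (0.1 kcal/mol); these numbers leave aside how near the continuum model comes to the truth. Worked on this pair: a move of 0.1 kcal/mol, within the allowance of 0.3 kcal/mol; the pair's order holds: the methoxy member has the lower barrier in the gas phase and in the conductor-like model of toluene.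

How often such an estimate holds was counted on some computed cases of the class; for further cases it may hold less often.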